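Let us put the two molecules on the board, `COC(=O)C[N+:6](=[CH2:2])[O-:3]` and `FC[C:9]#[CH:1]`, and look at what sits on the reacting atoms. C2 is a bare methylene end, doubly bonded to N6 and carrying nothing but hydrogens. N6 bears a formal positive charge and O3 a formal negative charge. The remaining group on N6 is a methylene bearing the methyl ester group. In the other molecule, C1 is the terminal carbon of the triple bond and still has its hydrogen. C9 is the inner carbon of that bond, and it carries the fluoromethyl group.

C2 and O3 each have to find a carbon of the triple bond, and we can pair them in two ways. Here is one way, drawn in full: `COC(=O)C[N+:6](=[CH2:2])[O-:3].FC[C:9]#[CH:1]>>COC(=O)C[N:6]1[CH2:2][C:9](CF)=[CH:1][O:3]1`. On this route C2-C9 forms and O3-C1 forms, and we call it the substituted carbon at carbon path. Here is the other: `COC(=O)C[N+:6](=[CH2:2])[O-:3].FC[C:9]#[CH:1]>>COC(=O)C[N:6]1[CH2:2][CH:1]=[C:9](CF)[O:3]1`. On this route C2-C1 forms and O3-C9 forms, and we call it the substituted carbon at oxygen path. Two bonds form on each route. Either way a ring of five atoms closes, holding N6, O3, C2 and both carbons of the triple bond. C2-N6 drops to a single bond and C1-C9 drops to a double bond in both products.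

What would one expect from these structures? The forecaster reasoned that the ester group would leave the larger orbital lobe of the dipole on C2. The forecaster argued that the fluoromethyl group had no pi system to conjugate with the triple bond. It reasoned that the larger lobe on that partner would then lie on the terminal C1. The forecaster inferred that matching large lobe with large lobe would put C2 onto C1 and O3 onto C9. The forecaster thought that the fluoromethyl group would sit marginally easier next to oxygen than next to the forming carbon-carbon bond. The forecaster expected that the substituted carbon at oxygen path would have the lower barrier, and it guessed a figure for the gap.

The setting, unless another is named: electronic energy, ωB97M-V/def2-TZVP//B3LYP-D3(BJ)/def2-SVP, the gas phase, with a barrier measured from the separated molecules. The blind forecast that the substituted carbon at oxygen path would have the lower barrier holds: the barrier in electronic energy above the separated molecules at ωB97M-V/def2-TZVP//B3LYP-D3(BJ)/def2-SVP in the gas phase on the substituted carbon at oxygen path, 7.5 kcal/mol, is lower than that on the substituted carbon at carbon path, 9.0 kcal/mol. As for the size of the gap, the blind forecast of 1.5 kcal/mol for the gap by which the substituted carbon at oxygen path would lie below the other, both barriers taken in electronic energy above the separated molecules at ωB97M-V/def2-TZVP//B3LYP-D3(BJ)/def2-SVP in the gas phase, came out exactly right, which counts as a hit.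

Now we walk along each path to its saddle point and look at the bonds being made. At both transition states the reacting atoms form a ring of five atoms. By bond order is meant the Wiberg bond order in the IAO basis, at B3LYP-D3(BJ)/def2-SVP.

We start with the substituted carbon at carbon path. The optimised structure has lengths of 2.27 Å for C2-C9 and 2.09 Å for O3-C1 at the transition state of the substituted carbon at carbon path. In the calculation, C2-C9 stands at 30% of its change in bond order, and O3-C1 stands at 30% of its change in bond order. C2-C9 and O3-C1 are about equally far along at the transition state of the substituted carbon at carbon path.

Now we move across the board to the other pairing. The computed structure there has lengths of 2.16 Å for C2-C1 and 2.20 Å for O3-C9 at the transition state of the substituted carbon at oxygen path. On the same saddle point, C2-C1 stands at 35% of its change in bond order, and O3-C9 stands at 25% of its change in bond order.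

Where do these two saddle points stand between the starting molecules and the ring? The transition state is early in both paths.

With both structures on the board, we can set the two paths side by side. The substituted carbon at oxygen path is favoured over the substituted carbon at carbon path, of the paths computed. The barrier in electronic energy above the separated molecules at ωB97M-V/def2-TZVP//B3LYP-D3(BJ)/def2-SVP in the gas phase of the substituted carbon at carbon path lies 1.5 kcal/mol above that of the substituted carbon at oxygen path.

How do the two barriers look with the energies taken from the geometry method itself? The barrier in electronic energy above the separated molecules at B3LYP-D3(BJ)/def2-SVP in the gas phase on the substituted carbon at carbon path, 2.7 kcal/mol, is higher than that on the substituted carbon at oxygen path, 0.9 kcal/mol.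

That leaves the two ring products. The reaction energy in electronic energy between the separate, relaxed molecules of the two sides at ωB97M-V/def2-TZVP//B3LYP-D3(BJ)/def2-SVP in the gas phase on the substituted carbon at oxygen path, -55.8 kcal/mol, is lower than that on the substituted carbon at carbon path, -54.6 kcal/mol.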